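Question: what does exchanging a meta cyclobutyl group for a meta trifluoromethoxy group on the aryl ring do to the barrier for loss of dinitrogen from a tetrazole?

Both reactants, `C[c:5]1[n:2][n:4][n:1](-c2cccc(C3CCC3)c2)[n:7]1` and `C[c:5]1[n:2][n:4][n:1](-c2cccc(OC(F)(F)F)c2)[n:7]1`, carry the same five-membered ring of C5, N2, N4, N1 and N7. A methyl group sits on C5 and an aryl ring sits on N1, and both of these atoms lose a bond. The varied group stands at the meta position of that aryl ring, on no reacting atom and next to none. The ring opens at two bonds: C5-N2 and N1-N4 break. N2 and N4 leave as dinitrogen, and `CC#[N+][N-]c1cccc(C2CCC2)c1` and `CC#[N+][N-]c1cccc(OC(F)(F)F)c1` remain.

The forecaster pictured negative charge developing on N1 at the transition state. A withdrawing group on the aryl ring should stabilise that charge. Such a group should also weaken N1-N4 by pulling density from the ring nitrogen. A meta group would act through induction. The forecaster judged the cyclobutyl group nearly neutral. The forecaster concluded that the trifluoromethoxy member would have the lower barrier. The forecaster guessed a size for the gap as well.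

Energies are given in electronic energy at ωB97M-V/def2-TZVP//B3LYP-D3(BJ)/def2-SVP in the gas phase, unless something else is named, and a barrier is counted from the minimum at the reactant end of the path. The blind forecast that the trifluoromethoxy member would have the lower barrier holds: the barrier in electronic energy above the minimum at the reactant end of the path at ωB97M-V/def2-TZVP//B3LYP-D3(BJ)/def2-SVP in the gas phase for the cyclobutyl member, 47.3 kcal/mol, is higher than that for the trifluoromethoxy member, 45.5 kcal/mol. On the size of the gap, the blind forecast of 1.0 kcal/mol for the gap by which the trifluoromethoxy member would lie below the other, both barriers taken in electronic energy above the minimum at the reactant end of the path at ωB97M-V/def2-TZVP//B3LYP-D3(BJ)/def2-SVP in the gas phase, came out 0.8 kcal/mol too small, which counts as a hit. The barrier in electronic energy above the minimum at the reactant end of the path at ωB97M-V/def2-TZVP//B3LYP-D3(BJ)/def2-SVP in the gas phase of the cyclobutyl member lies 1.8 kcal/mol above that of the trifluoromethoxy member.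

Now the two transition states. For this step, bond orders are Wiberg bond orders in the IAO basis and charges are IAO charges, at B3LYP-D3(BJ)/def2-SVP. How far have N1-N4 and C5-N2 come in each member, what charges sit on C5, N1, N4 and N2, and how evenly do the two breaking bonds change? The two members are about the same in the mean share of their change in bond order that the two breaking bonds have made, the charge on C5, the charge on N1, the charge on N4, the charge on N2 and the synchronicity, all at the transition state. Along the path, the transition state is late in both members.

Where does each member end once dinitrogen has left? The reaction energy in electronic energy between the minima at the two ends of the path at ωB97M-V/def2-TZVP//B3LYP-D3(BJ)/def2-SVP in the gas phase for the cyclobutyl member, 20.9 kcal/mol, is higher than that for the trifluoromethoxy member, 18.3 kcal/mol.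

The optimised structures also carry a second pair of barriers. The cyclobutyl member has a barrier for the cyclobutyl member of 39.7 kcal/mol in electronic energy above the minimum at the reactant end of the path at B3LYP-D3(BJ)/def2-SVP in the gas phase. The trifluoromethoxy member has a barrier for the trifluoromethoxy member of 38.1 kcal/mol in electronic energy above the minimum at the reactant end of the path at B3LYP-D3(BJ)/def2-SVP in the gas phase.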